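`N#C/[CH:5]=[CH:8]/[CH:1]=[CH2:6].CN(C)C(=O)[CH:9]=[CH2:4]>>CN(C)C(=O)[C@@H:9]1[C@H:5](C#N)[CH:8]=[CH:1][CH2:6][CH2:4]1`

`N#C/[CH:5]=[CH:8]/[CH:1]=[CH2:6].O=[N+]([O-])[CH:9]=[CH2:4]>>N#C[C@H:5]1[CH:8]=[CH:1][CH2:6][CH2:4][C@H:9]1[N+](=O)[O-]`

As drawn, from left to right, either reaction is a Diels-Alder reaction.

One group separates the two structures: the dimethylcarbamoyl member carries a dimethylcarbamoyl group on C9, and the nitro member carries a nitro group on that atom. The diene is the same molecule in each case, a four-carbon chain C5, C8, C1, C6 with double bonds C8-C5 and C6-C1, a cyano group on C5 and a methylene end at C6. The partner in each case is a two-carbon alkene, with C4 as its methylene end and C9 as the carbon that bears the varied group. Two new bonds form in both reactions, C6-C4 and C5-C9, and no connection between atoms is lost. C8-C5, C6-C1 and C4-C9 each drop to a single bond, and C1-C8 rises to a double bond. The varied group sits directly on a reacting atom: C9 gains a bond to C5, the carbon that carries the cyano group. Each product is a six-membered carbon ring of C9, C5, C8, C1, C6 and C4, a cyclohexene with its double bond at C1-C8. In it the cyano group on C5 and the varied group on C9 stand on neighbouring ring carbons.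

A gap is called only where it is larger than 1.0 kcal/mol; the level B3LYP-D3(BJ)/def2-SVP and the gas phase hold for every barrier here; for either member a barrier is the height above the separated molecules; both kinds of energy rest on the geometries computed at B3LYP-D3(BJ)/def2-SVP, and the harmonic frequencies are computed there too; a free energy here means 298.15 K and an ideal gas at 1 atm for every molecule; two freely moving molecules have become one body at the saddle point, which trades translation and rotation for vibration, and the free energy counts this trade where the electronic energy does not.

In electronic energy one finds a barrier of 6.3 kcal/mol for the dimethylcarbamoyl member and of 10.0 kcal/mol for the nitro member; between the two lies a gap of 3.7 kcal/mol, the dimethylcarbamoyl member being the lower.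

In free energy the calculation gives 23.0 kcal/mol for the dimethylcarbamoyl member and 25.5 kcal/mol for the nitro member; the gap is 2.5 kcal/mol, and the lower barrier is the dimethylcarbamoyl member's.

Between electronic energy and free energy the two barriers move by +16.7 kcal/mol (the dimethylcarbamoyl member) and +15.5 kcal/mol (the nitro member): the gap (the nitro member's barrier less the dimethylcarbamoyl member's) goes from +3.7 kcal/mol to +2.5 kcal/mol and so moves by 1.2 kcal/mol.

With 3,505 pairs of 3,749 reactions of this class counted, a single barrier moves by a median of 15.0 kcal/mol, the gap of a pair by a median of 0.3 kcal/mol, signs left aside; eight of ten gaps keep within 0.7 kcal/mol; counted over the 2,051 pairs whose gap is called in electronic energy: the same order in free energy in 1,832, the other order in 1, too close to call in 218; this pair is among those counted.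

As for a further pair of this class, the gap in free energy is usually found within 0.7 kcal/mol of the gap in electronic energy; against a gap's 0.3 kcal/mol, a barrier's own median move is 15.0 kcal/mol: twice as much or more; these numbers are on the change of the kind of energy alone, not on how true the harmonic treatment is.

Here the gap moves by 1.2 kcal/mol and so lies beyond the 0.7 kcal/mol that eight of ten keep; the pair's order holds: the dimethylcarbamoyl member has the lower barrier in electronic energy and in free energy.

How often such an estimate holds was counted on some computed cases of the class; for further cases it may hold less often.

On the same geometries the more reliable ωB97M-V/def2-TZVP gives electronic barriers of 14.0 kcal/mol for the dimethylcarbamoyl member and 17.7 kcal/mol for the nitro member.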